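What does this five-membered ring do in its one step, and how high is the barrier?

Start with the drawing and read it atom by atom: `CC[c:5]1[n:6][s:1][c:8](=O)[o:2]1>>CC[C:5]#[N+:6][S-:1].O=[C:8]=[O:2]`. On the left stands a ring of five atoms. C5 carries the ethyl group and is bonded to N6 and O2 in the ring. N6 is bonded to S1, S1 to C8, and C8 to O2, which brings the ring back to C5. C8 also carries a carbonyl oxygen outside the ring, so this carbon is bonded to one sulfur and two oxygens. The ethyl group therefore sits on the carbon that stands between nitrogen and oxygen, and the carbonyl group sits on the carbon that stands between sulfur and oxygen.

Now look at the right side, where two fragments stand. One holds C8, O2 and the carbonyl oxygen: that is carbon dioxide. The other is an open chain of the ethyl group, C5, N6 and S1, with a formal positive charge on N6 and a formal negative charge on S1. These two formal charges cancel, so the chain is neutral overall, as the ring is.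

To get from left to right, two ring bonds must go: C5-O2 breaks and S1-C8 breaks. Nothing new joins two atoms that were unbonded in the ring. The remaining changes are changes of bond order: C5-N6 rises to a triple bond, and C8-O2 rises to a double bond. Nitrogen and sulfur stay bonded to each other, and the bonds of the ethyl group stay as drawn.

The drawing gives the bonds; the height of the barrier has to come from the calculation.

No structure was relaxed in a solvent: each number there rests on single points at the gas-phase geometries and is set against the gas phase; energies are electronic, at B3LYP-D3(BJ)/def2-SVP, the barrier counted from the minimum at the reactant end of the path; 0.5 kcal/mol or less counts as about the same.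

The calculation finds a barrier of 32.6 kcal/mol in the gas phase for this fragmentation.

In the conductor-like model acetonitrile lowers the barrier by 2.5 kcal/mol and toluene lowers it by 1.3 kcal/mol.

In SMD acetonitrile lowers the barrier by 2.9 kcal/mol and toluene lowers it by 1.6 kcal/mol.

The conductor-like model and SMD lie within 0.5 kcal/mol of each other in the barrier, for each solvent.

By charge is meant the IAO charge.

The labelled atoms are the five ring atoms as drawn, S1, O2, C5, N6 and C8, and at them C5-O2 and S1-C8 break, C5-N6 rises to a triple bond and C8-O2 rises to a double bond.

The labelled atoms bear 0.21 e less charge, whatever its sign, at the transition state than at the reactant end of the path.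

In every 100 steps computed alike whose labelled atoms bear over 0.10 e less charge, signs aside, at the transition state, acetonitrile in the conductor-like model lowers the barrier in 31, raises it in 33 and leaves it about the same in 36: this step belongs to the 31 with the lower barrier; in SMD acetonitrile lowers this step's barrier.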